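Only the drawn structures, the bonds that change, the level and the medium lay open to the forecaster, and every number of the calculation stayed out of its sight. The reaction as drawn is `c1ccc([C:2]#[N+:1][S-:3])cc1.Fc1cccc([C:5]#[CH:7])c1>>Fc1cccc(-[c:5]2[c:2](-c3ccccc3)[n:1][s:3][cH:7]2)c1`. The step drawn here, read from left to right, is a 1,3-dipolar cycloaddition of a nitrile sulfide to an alkyne. Partner A is `[S-:3][N+:1]#[C:2]c1ccccc1`, which bears N1, C2 and S3, and partner B is `[CH:7]#[C:5]c1cccc(F)c1`, which bears C5 and C7.

In partner A a chain runs from C2, which carries a phenyl group, through N1 to S3. C2 is joined to N1 by a triple bond, N1 bears a formal positive charge and S3 a formal negative charge. In partner B a triple bond joins C5 to C7. C5 carries the fluorophenyl ring, and C7 is the terminal alkyne carbon with its hydrogen. Two new bonds form, C2-C5 and S3-C7, and they tie the two ends of the chain to the two ends of the alkyne. The product, `Fc1cccc(-c2csnc2-c2ccccc2)c1`, contains a five-membered ring of three carbon atoms, one nitrogen and one sulfur. The phenyl group and the fluorophenyl ring stand on neighbouring ring carbons, and the remaining ring hydrogen sits on the carbon next to sulfur.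

From these structures alone, the height of the barrier would have to come from the nature of the dipole. The forecaster pictured the nitrile sulfide as a short-lived dipole of high energy, so the barrier from the complex should be low. The forecaster expected the fluorine to be a mild inductive withdrawer that would change little. The phenyl group on C2 should spread the dipole a little and raise the barrier only slightly. The forecaster thought C2 electrophilic. C5 was thought to be the nucleophilic end of the alkyne in the mistaken belief that the aryl ring would stabilise positive character at C7 during bond formation at C5; the ring in fact stabilises positive character at its own carbon, C5, when a bond forms at C7. The sulfur end would be large and soft, and it would form a long bond in the product anyway. The forecaster concluded that S3-C7 would be considerably longer than C2-C5 at the transition state. The forecaster argued that building a new ring from a reactive dipole should release a great deal of energy. It concluded that the transition state should come early, with both forming bonds still far from their final lengths.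

The calculation takes up the same questions. The setting, unless another is named: electronic energy, ωB97M-V/def2-TZVP//B3LYP-D3(BJ)/def2-SVP, the gas phase, with a barrier measured from the complex of the two partners. The path runs in one stage, and its saddle point has a single imaginary frequency of 387i cm-1. The energy of that saddle point can be split into what each partner pays to change shape and what the two distorted partners gain from each other. The 15.1 kcal/mol of electronic energy to distort partner A, the 10.2 kcal/mol of electronic energy to distort partner B and the electronic interaction energy of -20.2 kcal/mol between them add up to the barrier of 5.1 kcal/mol in electronic energy above the separated molecules at B3LYP-D3(BJ)/def2-SVP in the gas phase. The electronic distortion energy of partner A at B3LYP-D3(BJ)/def2-SVP in the gas phase, 15.1 kcal/mol, is larger than that of partner B, 10.2 kcal/mol. The calculation then arrives at a barrier that comes to 17.4 kcal/mol in electronic energy above the complex of the two partners at ωB97M-V/def2-TZVP//B3LYP-D3(BJ)/def2-SVP in the gas phase. The blind forecast of 11.0 kcal/mol for the barrier in electronic energy above the complex of the two partners at ωB97M-V/def2-TZVP//B3LYP-D3(BJ)/def2-SVP in the gas phase turned out 6.4 kcal/mol too low. Over the whole path the calculation has a reaction energy that comes to -76.8 kcal/mol in electronic energy between the minima at the two ends of the path at ωB97M-V/def2-TZVP//B3LYP-D3(BJ)/def2-SVP in the gas phase.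

Attention now moves to the forming bonds at the saddle point. The optimised structure has C2-C5 measuring 2.41 Å at the transition state. The forecast of 2.25 Å for C2-C5 turned out 0.16 Å too short. On the sulfur side the structure has S3-C7 measuring 2.48 Å. The forecast of 2.60 Å for S3-C7 turned out 0.12 Å too long, which counts as a hit. For comparison, the finished ring has C2-C5 measuring 1.45 Å at the product end of the path and S3-C7 measuring 1.72 Å.

The charges are IAO charges and the bond orders are of Wiberg's kind, in the IAO basis, at B3LYP-D3(BJ)/def2-SVP. The forming bonds stand at C2-C5 with a bond order of 0.20 at the transition state and S3-C7 with a bond order of 0.34. The multiple bonds inherited from the two partners show C2-N1 with a bond order of 2.18 and C5-C7 with a bond order of 2.50. Charge passes from one partner to the other: partner A has given up 0.13 e of charge at the transition state, and partner B has taken up 0.13 e of charge at the transition state. On the orbital side, the gap from the HOMO of partner B to the LUMO of partner A at B3LYP-D3(BJ)/def2-SVP, 4.8 eV, is larger than the gap from the HOMO of partner A to the LUMO of partner B at B3LYP-D3(BJ)/def2-SVP, 4.4 eV. The motion over the saddle point divides between the two bonds: C2-C5 makes up 72% of the stretching of the two forming bonds in the imaginary mode, and S3-C7 makes up 28% of the stretching of the two forming bonds in the imaginary mode.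

How far along the path does this structure stand? C2-C5 has covered 17% of the way to its product bond order at the transition state, and S3-C7 has covered 27% of the way to its product bond order. The structure has a synchronicity of 0.77 at the transition state. The two forming bonds have made 22% of their change in bond order on average at the transition state. The blind forecast that the transition state would be early holds: this is an early transition state.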